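What stands on the reacting atoms as drawn? In `C[S:9]C` the sulfur S9 carries two methyl groups and no other substituent, and it has no bond to oxygen. In `N#Cc1ccc([C:7](=[O:4])[O:8][OH:5])cc1` the carbon C7 has three neighbours: O4 by a double bond, O8 by a single bond, and a carbon of a benzene ring. The ring bears a cyano group on the carbon para to the one that holds C7. O8 is joined to O5, and O5 carries H5, the one hydrogen of this molecule that stands on oxygen.

What does the whole change look like, with the labels kept on the reacting atoms? It is `C[S:9]C.N#Cc1ccc([C:7](=[O:4])[O:8][OH:5])cc1>>C[S:9](C)=[O:5].N#Cc1ccc([C:7]([OH:4])=[O:8])cc1`.

As drawn, from left to right, this step is an oxidation of a sulfide or thiophene at sulfur by a peracid.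

Which bonds form? Two do. S9-O5 is the new bond to sulfur. In `C[S:9](C)=[O:5]` the oxygen O5 stands on S9 beside the same two methyl groups, drawn with a double bond. H5-O4 is the other new bond, and it places H5 on the oxygen that carries the double bond to C7 in the peracid.

Which bonds break? Two do here as well. O5-O8 breaks, and this is the oxygen-oxygen link of the peracid. O5-H5 breaks too, so O5 ends on sulfur with no hydrogen on it.

What happens at C7, which neither gains nor gives up a neighbour? C7-O4 drops to a single bond, and O8-C7 rises to a double bond. In `N#Cc1ccc([C:7]([OH:4])=[O:8])cc1` the carbon C7 holds a carboxylic acid group, with O4 as its hydroxyl oxygen and O8 as its carbonyl oxygen. The two oxygens on C7 have exchanged their roles.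

Which parts of the molecules stay as they are? The two methyl groups on S9 keep their bonds, and so do the benzene ring and the cyano group on it. Six atoms carry the whole change: S9, O5, H5, O4, O8 and C7.

Energies are electronic, at B3LYP-D3(BJ)/def2-SVP in the gas phase, counted from the complex of the two partners; how far a bond has come means the share made of its change in Wiberg bond order between the path's two ends. 10.7 kcal/mol is the barrier, -45.2 kcal/mol the reaction energy. The saddle point has S9-O5 at 2.19 Å (bond order 0.42), H5-O4 at 1.72 Å (bond order 0.12), O5-H5 at 1.00 Å (bond order 0.74) and O5-O8 at 1.79 Å (bond order 0.53). On the mean the four forming and breaking bonds have come 24% of their way at the saddle point; the 74 steps of its class computed alike show a median of 26%, eight of ten between 22% and 32%: this step lies inside that span. Up to a reaction energy of -41.7 kcal/mol, their median, these steps make up the more downhill half, with saddle points at a median of 24%; the other half at 28%: in this class the bonds have come less far at the saddle points of the more downhill steps; this step is of the more downhill half. Beside two other classes computed alike, from the most downhill on, each with its median reaction energy and the median of how far the bonds have come at its saddle points: this step's class, 74 steps: -41.7 kcal/mol, 26%; a loss of carbon dioxide from a beta-lactone ([2+2] cycloreversion to an alkene), 167 steps: -14.9 kcal/mol, 59%; a 1,3-dipolar cycloaddition of nitrous oxide to an alkene, 75 steps: +0.9 kcal/mol, 42%. Eight of ten or more of the steps of this step's class keep within 6 points of its median; allow for as much on a next step of the class; less far the more downhill that next step is. Oxidised sulfur needs a larger basis than def2-SVP. With the geometries unchanged, a better level, ωB97M-V/def2-TZVP, gives this step a reaction energy of -56.0 kcal/mol. At ωB97M-V/def2-TZVP the median reaction energy for this step's class would be about -52 kcal/mol in place of -41.7 kcal/mol. At ωB97M-V/def2-TZVP the median reaction energy for the 1,3-dipolar cycloaddition of nitrous oxide to an alkene would be about -5 kcal/mol in place of +0.9 kcal/mol, so over half of the steps counted for it are downhill, not uphill.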